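`O=[c:6]1[o:8][n:3][c:1](-[c:4]2ccc(Cc3ccccc3)nc2)[o:7]1`

A pyridine ring sits on C1 of the starting molecule, joined through its ring carbon C4: `O=[c:6]1[o:8][n:3][c:1](-[c:4]2ccc(Cc3ccccc3)nc2)[o:7]1>>O=[C:6]=[O:8].c1ccc(Cc2cc[c:4]([N:3]=[C:1]=[O:7])cn2)cc1`. Both ring neighbours of C4 carry hydrogen. The pyridine nitrogen stands one ring carbon away from C4, and the carbon beside that nitrogen on its other side carries a benzyl group, a methylene link to a phenyl ring. The other ring of the starting molecule has five atoms. Going round it, the ring runs C1, N3, O8, C6, O7 and back to C1. C6 is a carbonyl carbon, with an outer oxygen as its one group outside the ring. N3 has no group of its own and is joined only to its ring neighbours C1 and O8. In the reaction that ring comes apart: N3-O8 breaks and C6-O7 breaks. The pyridine ring moves across from carbon to nitrogen: C4-C1 breaks and C4-N3 forms. C6 leaves with O8 and its outer oxygen as carbon dioxide, in which O8-C6 rises to a double bond. The other product is an isocyanate: C4 now bears N3, C1 has lost its pyridine ring and stands between N3 and O7, and C1-O7 rises to a double bond.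

A card (a summary in numbers, counted over reactions of one class) of this reaction's class rests on 50 reactions that we have computed ourselves; each is, as drawn, a loss of carbon dioxide from a dioxazolone to an isocyanate (the Lossen type); these reactions all start from a 1,4,2-dioxazol-5-one whose position 3 bears a pyridin-3-yl ring with a group at its own position 6. A barrier counts from the minimum at the reactant end of the path; all energies are electronic, at ωB97M-V/def2-TZVP//B3LYP-D3(BJ)/def2-SVP in the gas phase. The card's barriers have a median of 44.5 kcal/mol; eight of ten lie between 44.1 kcal/mol and 45.0 kcal/mol. Estimating each member by the median of all the others gives a mean absolute error of 0.3 kcal/mol, and 100% of the members come out within two kcal/mol. Left out in its turn, this reaction is given 44.5 kcal/mol. 44.7 kcal/mol is the barrier from this reaction's own calculation. The range of eight in ten of the card's barriers has this one inside it. The estimate missed by 0.2 kcal/mol, too low; that is smaller than the card's mean error of 0.3 kcal/mol. At the saddle point, C4-N3: between 2.13 Å and 2.16 Å in eight of ten of the card's reactions, 2.15 Å by the card's estimate, 2.15 Å in the calculation; C4-C1: between 1.52 Å and 1.53 Å in eight of ten of the card's reactions, 1.52 Å by the card's estimate, 1.53 Å in the calculation; N3-O8: between 1.91 Å and 1.95 Å in eight of ten of the card's reactions, 1.93 Å by the card's estimate, 1.93 Å in the calculation; C6-O7: between 2.06 Å and 2.20 Å in eight of ten of the card's reactions, 2.14 Å by the card's estimate, 2.12 Å in the calculation.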